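In `C[CH:7]=[N+:1]=[N-:3].C/[N:4]=[CH:2]/CCC#N>>C[C@@H:7]1[N:1]=[N:3][N:4](C)[C@H:2]1CCC#N` the bonds to be made are C7-C2 and N3-N4, and no bond breaks. As drawn, from left to right, this step is a 1,3-dipolar cycloaddition of a diazo compound to an imine. The diazo compound `C[CH:7]=[N+:1]=[N-:3]` has a chain of three reacting atoms: C7, N1 and N3. C7 carries a methyl group and one hydrogen and is joined to N1 by a double bond. N1 bears a formal positive charge and is joined by a second double bond to N3, the terminal nitrogen, which bears a formal negative charge. The imine `C/[N:4]=[CH:2]/CCC#N` offers the double bond between C2 and N4. N4 carries a methyl group. C2 carries one hydrogen and a chain of two methylene groups that ends in a cyano group. None of the atoms of that chain bears a label, and the cyano group keeps its triple bond on both sides of the reaction as drawn. The two ends of the diazo chain, C7 and N3, meet the two atoms of the imine double bond: the new bond C7-C2 forms at one end and the new bond N3-N4 at the other. C7-N1 drops to a single bond, and C2-N4 drops to a single bond. The product `C[C@@H:7]1[N:1]=[N:3][N:4](C)[C@H:2]1CCC#N` carries no formal charge and contains a new five-membered ring of two carbons and three nitrogens, in the sequence C7, N1, N3, N4, C2. A double bond joins N1 and N3 in this ring, N4 now bears three single bonds, and C7 and C2 are drawn as stereocentres. Barriers from the separated molecules, in electronic energy, in the gas phase, on geometries optimised at B3LYP-D3(BJ)/def2-SVP. From B3LYP-D3(BJ)/def2-SVP to ωB97M-V/def2-TZVP this step's barrier goes from 14.1 kcal/mol to 16.5 kcal/mol: by +2.4 kcal/mol. Its class, 54 steps computed alike, has a median of +3.2 kcal/mol for that change, with eight of ten from +2.0 kcal/mol to +4.2 kcal/mol: this step lies inside that span. The barrier at B3LYP-D3(BJ)/def2-SVP with the class's median added came within 1.2 kcal/mol of the barrier at ωB97M-V/def2-TZVP in eight of ten or more of these steps: allow for as much on a next step of the class. For this step too the sum came within the allowance: 17.3 kcal/mol, 0.8 kcal/mol from its barrier at ωB97M-V/def2-TZVP; without the median added the miss is 2.4 kcal/mol; this step is itself among the 54 steps counted.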